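Look at the reacting atoms in `C[SiH:9](C)[C:8](c1cccnc1)=[O:7]>>C[SiH:9](C)[O:7][C:8]c1cccnc1`, and you find a silicon atom bonded directly to a carbonyl carbon. As drawn, from left to right, this step is a 1,2-shift of silicon from carbon to oxygen in an acylsilane. What does Si9 carry? It bears two methyl groups and one hydrogen, and its fourth bond runs to C8. And C8? It holds a double bond to O7 and a single bond to a six-membered pyridine ring. The ring is attached through a carbon that has one ring carbon between itself and the ring nitrogen. O7 has no neighbour other than C8 in the reactant. Now, which bonds change, and between which atoms? Si9-C8 breaks and Si9-O7 forms in the same step. C8-O7 drops to a single bond. What is new in the product? You now find O7 linking Si9 to C8, and C8 bears just two bonds, one to O7 and one to the pyridine ring, with no hydrogen on it. On geometries from B3LYP-D3(BJ)/def2-SVP throughout: electronic energies in the gas phase, with barriers from the reactant at its lowest located minimum. This step's barrier reads 35.2 kcal/mol at B3LYP/def2-SVP and 36.9 kcal/mol at B3LYP-D3(BJ)/def2-SVP, a move by +1.7 kcal/mol. The class's own record, 87 steps computed alike: a median move of +1.4 kcal/mol, eight of ten from +0.6 kcal/mol to +2.0 kcal/mol: this step lies inside that span. The barrier at B3LYP-D3(BJ)/def2-SVP of a next step computed alike is estimated by its barrier at B3LYP/def2-SVP with the class's median added, give or take 0.8 kcal/mol: the sum lay that near in eight of ten or more of the steps counted. If nothing is added, this step's barrier at B3LYP/def2-SVP is 1.7 kcal/mol off the one at B3LYP-D3(BJ)/def2-SVP; once the median is added the distance is 0.3 kcal/mol (the sum: 36.6 kcal/mol): within the allowance. The 87 steps counted include this step.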